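How close can someone get to this transition state from the drawings alone, item by item?

Let us begin with what the forecaster could see: the two sides of the reaction, the bonds that change, and the level and medium of the calculation. It could see no computed number at all, neither an energy nor a length. The step as drawn is `[N-:9]=[N+:2]=[O:7].CCOC(=O)[CH:1]=[C:8](C)C>>CCOC(=O)[C@H:1]1[N:9]=[N:2][O:7][C:8]1(C)C`. As drawn, from left to right, this step is a 1,3-dipolar cycloaddition of nitrous oxide to an alkene. Partner A is `[N-:9]=[N+:2]=[O:7]`, which bears N2, O7 and N9, and partner B is `CCOC(=O)[CH:1]=[C:8](C)C`, which bears C1 and C8.

Read the drawing with care. C1 carries the ester group and C8 carries two methyl groups. O7 ends up on C8 and N9 ends up on C1, and the product holds a five-membered ring. Two bonds form, O7-C8 and N9-C1, while C8-C1 and O7-N2 each drop to a single bond.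

The forecaster judged both partners to be poor at this kind of addition. It reasoned that the frontier orbitals would match badly, and it expected that to push the barrier up. The forecaster argued that the two methyl groups would help C8 carry positive charge, and, mistakenly, that the ester group would make C1 the natural acceptor of electron density from N9, when in fact a conjugated ester makes the far carbon, C8, the electrophilic one. It expected N9-C1 to be clearly more developed than O7-C8 at the transition state. It pictured O7-C8 stretched well beyond N9-C1. The forecaster concluded that one substantial bond beside one just beginning would place the transition state midway along the path.

Now the calculation. The path runs in one stage, and the saddle point carries a single imaginary frequency of 443i cm-1. Take the nitrogen end of the ring, where the optimised structure has an N9-C1 distance of 2.03 Å at the transition state. The forecast of 2.05 Å for N9-C1 was 0.02 Å too long, which counts as a hit. At the oxygen end the same structure has an O7-C8 distance of 2.04 Å. The forecast of 2.40 Å for O7-C8 was 0.36 Å too long. For scale, the path goes on to an O7-C8 distance of 1.46 Å at the product end of the path and an N9-C1 distance of 1.47 Å. The motion across the saddle involves both of these bonds. O7-C8 makes up 45% of the stretching of the two forming bonds in the imaginary mode, and N9-C1 makes up 55% of the stretching of the two forming bonds in the imaginary mode.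

A word on terms for the next part: by bond order is meant the Wiberg bond order in the IAO basis, by charge the IAO charge, at B3LYP-D3(BJ)/def2-SVP. Now for how far the bonds have come. The bond order of O7-C8 at the transition state, 0.34, is smaller than that of N9-C1, 0.43. Inside the two partners stand a C8-C1 bond order of 1.36 at the transition state, an O7-N2 bond order of 1.37 and an N9-N2 bond order of 2.09. In terms of progress, O7-C8 stands at 38% of its change in bond order, and N9-C1 stands at 44% of its change in bond order. The two forming bonds have made 41% of their change in bond order on average. The blind forecast that the transition state would be central holds: this is a central transition state.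

Next, the charge on each partner: partner B has given up 0.16 e of charge at the transition state, and partner A has taken up 0.16 e of charge at the transition state.

What remains is the cost of all this. Energies are given in electronic energy at ωB97M-V/def2-TZVP//B3LYP-D3(BJ)/def2-SVP in the gas phase, unless something else is named, and a barrier is counted from the complex of the two partners. Reshaping the partners carries a price, and the electronic distortion energy of partner A at B3LYP-D3(BJ)/def2-SVP in the gas phase, 36.0 kcal/mol, is larger than that of partner B, 10.6 kcal/mol. Against that price stands an electronic interaction energy of -22.7 kcal/mol between the two distorted partners at the transition state at B3LYP-D3(BJ)/def2-SVP in the gas phase. The step as a whole comes with a -4.9 kcal/mol reaction energy in electronic energy between the minima at the two ends of the path at ωB97M-V/def2-TZVP//B3LYP-D3(BJ)/def2-SVP in the gas phase. Then the height of the saddle point itself. Keeping the structures of the saddle point and of the minima on both sides as B3LYP-D3(BJ)/def2-SVP gave them, the barrier in electronic energy above the complex of the two partners in the gas phase is 29.0 kcal/mol at B3LYP-D3(BJ)/def2-SVP, 30.9 kcal/mol at B3LYP-D3(BJ)/def2-TZVP, 30.8 kcal/mol at M06-2X/6-31G(d), 34.8 kcal/mol at ωB97X-D/def2-TZVP and 32.1 kcal/mol at ωB97M-V/def2-TZVP. The blind forecast of 28.5 kcal/mol for the barrier in electronic energy above the complex of the two partners at ωB97M-V/def2-TZVP//B3LYP-D3(BJ)/def2-SVP in the gas phase was 3.6 kcal/mol too low.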